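Start with the two molecules. In `O=C1CC[N+:4](=[CH2:5])[N-:9]1` the nitrogen N9 carries the formal negative charge and sits next to the ring carbonyl carbon. The nitrogen N4, bonded to N9, carries the formal positive charge and holds the methylene end C5 by a double bond. In `C/[CH:8]=[CH:3]\CC#N` the alkene carbon C8 bears a methyl group, and C3 bears a methylene group that ends in the cyano group; the two substituents stand cis across the double bond as drawn.

Which atoms meet? The reaction as drawn is `O=C1CC[N+:4](=[CH2:5])[N-:9]1.C/[CH:8]=[CH:3]\CC#N>>C[C@@H:8]1[N:9]2C(=O)CC[N:4]2[CH2:5][C@@H:3]1CC#N`.

The step drawn here, read from left to right, is a 1,3-dipolar cycloaddition of an azomethine imine to an alkene.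

Two bonds form, C5-C3 and N9-C8, and a new ring closes through C8, N9, N4, C5 and C3. C5-N4 drops to a single bond, and C3-C8 drops to a single bond as well.

Where does the saddle point come from? It and the minima on both sides were optimised at B3LYP-D3(BJ)/def2-SVP in gas phase, and the transition state has the exo shape, with the methyl group as the reference group. Two questions are open: how high is the barrier, and how large is the reaction energy?

Energies are given in electronic energy at B3LYP-D3(BJ)/def2-SVP in the gas phase and a barrier is counted from the separated molecules, unless something else is named. For the climb to the saddle point, the calculation arrives at a barrier of 2.4 kcal/mol at B3LYP-D3(BJ)/def2-SVP in the gas phase, in electronic energy, above the separated molecules. The step as a whole comes out with a -44.7 kcal/mol reaction energy at B3LYP-D3(BJ)/def2-SVP in the gas phase, in electronic energy, between the separate, relaxed molecules of the two sides.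

What do other levels give on the same optimised structures? Each of them is a single point on those structures. The first such single point places the saddle point at a barrier of 12.4 kcal/mol at B3LYP/6-31G(d)//B3LYP-D3(BJ)/def2-SVP in the gas phase, in electronic energy, above the separated molecules. In electronic energy in the gas phase, the change from B3LYP-D3(BJ)/def2-SVP to B3LYP/6-31G(d)//B3LYP-D3(BJ)/def2-SVP raises the barrier, counted from the separated molecules, by 10.0 kcal/mol. For the whole step, this single point yields a -35.0 kcal/mol reaction energy at B3LYP/6-31G(d)//B3LYP-D3(BJ)/def2-SVP in the gas phase, in electronic energy, between the separate, relaxed molecules of the two sides.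

And M06-2X/def2-TZVP? The energies of the same structures produce a barrier of 8.0 kcal/mol at M06-2X/def2-TZVP//B3LYP-D3(BJ)/def2-SVP in the gas phase, in electronic energy, above the separated molecules. In electronic energy in the gas phase, the change from B3LYP-D3(BJ)/def2-SVP to M06-2X/def2-TZVP//B3LYP-D3(BJ)/def2-SVP raises the barrier, counted from the separated molecules, by 5.6 kcal/mol. The two sides of the reaction are then separated by a -44.2 kcal/mol reaction energy at M06-2X/def2-TZVP//B3LYP-D3(BJ)/def2-SVP in the gas phase, in electronic energy, between the separate, relaxed molecules of the two sides.

One level remains. In electronic energy in the gas phase, the change from B3LYP-D3(BJ)/def2-SVP to PBE0-D3(BJ)/def2-SVP//B3LYP-D3(BJ)/def2-SVP lowers the barrier, counted from the separated molecules, by 1.3 kcal/mol. Between the two sides of the reaction stands a -53.6 kcal/mol reaction energy at PBE0-D3(BJ)/def2-SVP//B3LYP-D3(BJ)/def2-SVP in the gas phase, in electronic energy, between the separate, relaxed molecules of the two sides. The saddle point itself comes out with a barrier of 1.1 kcal/mol at PBE0-D3(BJ)/def2-SVP//B3LYP-D3(BJ)/def2-SVP in the gas phase, in electronic energy, above the separated molecules, and with a barrier of 14.9 kcal/mol at PBE0-D3(BJ)/def2-SVP//B3LYP-D3(BJ)/def2-SVP in the gas phase, in electronic energy, above the complex of the two partners. Keep basis-set superposition in mind: with a double-zeta basis, partners that sit close use each other's basis functions, so the complex and the saddle point both come out a few kcal/mol too low relative to the separated molecules.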